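`COC(=O)C[N:8]=[N+:2]=[N-:4].c1coc([C:5]#[CH:6])n1>>COC(=O)C[n:8]1[n:2][n:4][c:5](-c2ncco2)[cH:6]1`

`COC(=O)C[N:8]=[N+:2]=[N-:4].c1cc([C:5]#[CH:6])ccn1>>COC(=O)C[n:8]1[n:2][n:4][c:5](-c2ccncc2)[cH:6]1`

The pair shown is made of two reactions of a single class: from left to right as drawn, a 1,3-dipolar cycloaddition of an azide to an alkyne each time.

One group is changed between the two structures: the oxazol-2-yl member carries an oxazol-2-yl ring on C5, and the 4-pyridyl member carries a 4-pyridyl ring there. The oxazol-2-yl ring has five atoms, with one oxygen and one nitrogen, and is joined through the carbon between those two. The 4-pyridyl ring has six atoms, with one nitrogen, and is joined through the carbon opposite that nitrogen.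

In both members, two molecules stand on the left-hand side. One is the azide, a chain of N8, N2 and N4, with N8 on the methylene next to a methyl ester. The other is a terminal alkyne, with hydrogen on C6 and the changed ring on C5. One molecule stands on the right-hand side.

It has two new bonds, N8-C6 and N4-C5, and these close a ring of N8, N2, N4, C5 and C6. Every atom pair linked on the left-hand side is still linked on the right-hand side. What is gone is the drawn triple bond between C5 and C6, the drawn double bonds along the azide chain, and the formal charges on N2 and N4. Those links are ring bonds on the right-hand side.

The changed group sits directly on C5 on each side, so it stands on an atom that gains a new bond. On the left-hand side its neighbour in the reacting part is C6; on the right-hand side C5 has both C6 and N4 beside it.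

Right-hand side less left-hand side, taken between the separate, relaxed molecules of the two sides: that is either member's reaction energy; the reaction energies compared come from the single level B3LYP-D3(BJ)/def2-SVP, for the gas phase; the same structures, optimised at B3LYP-D3(BJ)/def2-SVP, are used for both kinds of energy, and the harmonic frequencies come from that level; a difference of 1.0 kcal/mol or less is too close to call; above that, the lower reaction energy is the more negative or less positive one; free energy is meant at 298.15 K, with each molecule as an ideal gas at 1 atm; both reactions join two molecules into one; the entropy lost with the free motion of two molecules enters only the free energy, with a plus sign.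

The oxazol-2-yl member has a reaction energy of -77.6 kcal/mol in electronic energy, the 4-pyridyl member one of -76.5 kcal/mol; the difference comes to 1.1 kcal/mol, and the lower value belongs to the oxazol-2-yl member.

Taken in free energy, the reaction energy is -60.0 kcal/mol in the oxazol-2-yl member's case and -59.0 kcal/mol in the 4-pyridyl member's: a difference of 1.0 kcal/mol, too close to call.

Run the 4-pyridyl member's reaction forwards and the oxazol-2-yl member's backwards, on paper: the energy of that exchange is the 4-pyridyl member's reaction energy less the oxazol-2-yl member's.

From electronic energy to free energy, +17.6 kcal/mol is the shift of the oxazol-2-yl member's reaction energy and +17.5 kcal/mol that of the 4-pyridyl member's: the difference goes from +1.1 kcal/mol to +1.0 kcal/mol, a change of 0.1 kcal/mol.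

The count for this class covers 420 pairs built from 327 reactions: 0.4 kcal/mol is the median size of a difference's change, 18.2 kcal/mol that of a reaction energy's shift; in eight pairs out of ten the change is 0.8 kcal/mol or less; for the 264 pairs that can be ranked in electronic energy, the ranking in free energy is the same in 225, reversed in none and too close to call in 39; this pair is part of that count.

If the pair is a new one of this class, the difference in electronic energy is kept as the estimate in free energy, with 0.8 kcal/mol either way covering eight cases out of ten; in 225 of the 264 ranked pairs the lower member stays the same; one reaction energy alone shifts by 18.2 kcal/mol in the median, at least double the 0.4 kcal/mol of a difference; the counts compare one setting with the other and give no verdict on the harmonic treatment.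

Held against that rule, this pair's difference changes by 0.1 kcal/mol, within the rule's 0.8 kcal/mol; in electronic energy the lower reaction energy belongs to the oxazol-2-yl member; in free energy the call is too close.

How often such an estimate holds was counted on some computed cases of the class; for further cases it may hold less often.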